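Bonds to make in `CC(C)O[C:10](=[O:9])[CH:4]=[C:2]=[O:1].Cl[C:8]#[CH:7]>>CC(C)O[c:10]1[o:9][c:8](Cl)[cH:7][c:2](=[O:1])[cH:4]1`: O9-C8 and C2-C7, two new bonds that close the ring. Nothing breaks outright as drawn: C10-C4, O9-C10, C4-C2, C8-C7 and C2-O1 all stay, with their electrons reshuffled. The small partner is `[CH:7]#[C:8]Cl` in both reactions. The other molecule is `CC(C)O[C:10](=[O:9])[CH:4]=[C:2]=[O:1]`, with isopropoxy on C10, or `[O:1]=[C:2]=[CH:4][C:10](=[O:9])Cl`, with chloro there. That one group is the whole change, and the product keeps it on C10. C10 makes neither new bond. It sits right next to O9, which gains C8, and two bonds from C2, which gains C7.

Open questions for later me: what does the swap do to the barrier? Which of the two new bonds differs at the transition state, and by how much? How far has each bond come in each member?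

Convention for these notes: what follows is electronic energy at ωB97M-V/def2-TZVP on geometries from B3LYP-D3(BJ)/def2-SVP in the gas phase wherever nothing else is named, with each barrier counted from the separated molecules. For the barrier itself, going from the chloro member to the isopropoxy member raises the barrier in electronic energy above the separated molecules at ωB97M-V/def2-TZVP//B3LYP-D3(BJ)/def2-SVP in the gas phase by 1.2 kcal/mol, from 24.0 kcal/mol to 25.2 kcal/mol.

Now the two saddle points, one bond at a time, keeping the members side by side. The bond orders are of Wiberg's kind, in the IAO basis, at B3LYP-D3(BJ)/def2-SVP. O9 is the reacting atom next to the swapped group. Start with O9-C8. In the optimised structures, O9-C8 at the transition state of the isopropoxy member, 2.26 Å, is shorter than that bond at the transition state of the chloro member, 2.44 Å. Turning to bond order for this same pair, the share of its change in bond order that O9-C8 has made at the transition state of the chloro member, 8%, is smaller than that at the transition state of the isopropoxy member, 14%.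

Then C2-C7, the other new bond. Its distance comes out like this: C2-C7 at the transition state of the isopropoxy member, 2.03 Å, is longer than that bond at the transition state of the chloro member, 1.85 Å. In bond order, the share of its change in bond order that C2-C7 has made at the transition state of the chloro member, 47%, is larger than that at the transition state of the isopropoxy member, 35%.

Which of the two has come further inside each member? At the transition state of the isopropoxy member, C2-C7 is further along than O9-C8, and at the transition state of the chloro member, O9-C8 is less advanced than C2-C7. As for the place on the path, the transition state is early in both members.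

The step ends at `CC(C)Oc1cc(=O)cc(Cl)o1` or `O=c1cc(Cl)oc(Cl)c1`. For these two ends, the reaction energy in electronic energy between the separate, relaxed molecules of the two sides at ωB97M-V/def2-TZVP//B3LYP-D3(BJ)/def2-SVP in the gas phase for the isopropoxy member, -48.1 kcal/mol, is higher than that for the chloro member, -51.1 kcal/mol.

Back to the barriers for a second pair of numbers: the barrier in electronic energy above the separated molecules at B3LYP-D3(BJ)/def2-SVP in the gas phase for the chloro member, 16.2 kcal/mol, is lower than that for the isopropoxy member, 17.4 kcal/mol.

Does the barrier go along with the C2-C7 distance at the transition state?

In this pair the lower barrier in electronic energy above the separated molecules at ωB97M-V/def2-TZVP//B3LYP-D3(BJ)/def2-SVP in the gas phase goes with the shorter C2-C7 distance at the transition state.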